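Let us read the board from the left, `O=[c:5]1[o:3][n:4][c:8](-[c:2]2ccc(C3CCC3)s2)[o:7]1>>O=[C:5]=[O:3].c1c[c:2]([N:4]=[C:8]=[O:7])sc1C1CCC1`, and begin with the neighbours of the reacting atoms. The ring on the left has five members, in the order C5, O3, N4, C8, O7. C5 carries a carbonyl oxygen outside the ring and is bonded to both ring oxygens, O3 and O7. N4 stands between O3 and C8. C8 carries the thiophene through the ring carbon C2, a carbon next to sulfur, and a cyclobutyl group stands on the other carbon next to sulfur. Now we compare the two sides. C2-N4 forms, so the thiophene ends up on nitrogen. C2-C8 breaks, N4-O3 breaks and C5-O7 breaks, so the ring opens and comes apart into two molecules. O3-C5 rises to a double bond in the one product, and C8-O7 rises to a double bond in the other. As drawn, from left to right, this step is a loss of carbon dioxide from a dioxazolone to an isocyanate (the Lossen type).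

The saddle point and the minima on both sides come from an optimisation at B3LYP-D3(BJ)/def2-SVP, and every other level here is a single point on those structures. That leaves us with some questions for the board. How high does the saddle point stand above the reactant? What number does each of the other levels give for this same saddle point? How far apart do those numbers lie? And what energy separates the two sides of the step? Here the level is B3LYP-D3(BJ)/def2-SVP in the gas phase, energies are told in electronic energy and a barrier is measured from the reactant at its lowest located minimum, save where something else is named. For this saddle point, the barrier in electronic energy above the reactant at its lowest located minimum in the gas phase, always with the saddle point and the minima on both sides as optimised at B3LYP-D3(BJ)/def2-SVP, comes to 40.4 kcal/mol at B3LYP-D3(BJ)/def2-SVP, 40.8 kcal/mol at B3LYP/def2-SVP, 39.2 kcal/mol at B3LYP-D3(BJ)/6-31G(d), 36.5 kcal/mol at B3LYP-D3(BJ)/def2-TZVP, 45.2 kcal/mol at PBE0-D3(BJ)/def2-TZVP and 44.1 kcal/mol at ωB97M-V/def2-TZVP.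

Now the energy between the two ends of the step. Setting the reactant against the two products, we write down a reaction energy that comes to -38.6 kcal/mol between the separate, relaxed molecules of the two sides, in electronic energy at B3LYP-D3(BJ)/def2-SVP in the gas phase. Beside it on the board goes a reaction energy that comes to -42.1 kcal/mol between the separate, relaxed molecules of the two sides, in electronic energy at B3LYP/def2-SVP//B3LYP-D3(BJ)/def2-SVP in the gas phase. The next line carries a reaction energy that comes to -33.1 kcal/mol between the separate, relaxed molecules of the two sides, in electronic energy at B3LYP-D3(BJ)/6-31G(d)//B3LYP-D3(BJ)/def2-SVP in the gas phase. Then we add a reaction energy that comes to -41.8 kcal/mol between the separate, relaxed molecules of the two sides, in electronic energy at B3LYP-D3(BJ)/def2-TZVP//B3LYP-D3(BJ)/def2-SVP in the gas phase. The line after that carries a reaction energy that comes to -33.8 kcal/mol between the separate, relaxed molecules of the two sides, in electronic energy at PBE0-D3(BJ)/def2-TZVP//B3LYP-D3(BJ)/def2-SVP in the gas phase. The last line of the column holds a reaction energy that comes to -35.0 kcal/mol between the separate, relaxed molecules of the two sides, in electronic energy at ωB97M-V/def2-TZVP//B3LYP-D3(BJ)/def2-SVP in the gas phase.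

Back to the barriers, with each level now set against the level of the optimisation, in the same order as before. At B3LYP-D3(BJ)/def2-SVP, in electronic energy, the D3(BJ) dispersion term moves the barrier, counted from the reactant at its lowest located minimum, by 0.4 kcal/mol: the two values count as about the same. Next in the column, from B3LYP-D3(BJ)/def2-SVP to B3LYP-D3(BJ)/6-31G(d)//B3LYP-D3(BJ)/def2-SVP the barrier, counted from the reactant at its lowest located minimum, falls by 1.2 kcal/mol; both barriers are in electronic energy in the gas phase. For the entry after that, from B3LYP-D3(BJ)/def2-SVP to B3LYP-D3(BJ)/def2-TZVP//B3LYP-D3(BJ)/def2-SVP the barrier, counted from the reactant at its lowest located minimum, falls by 3.9 kcal/mol; both barriers are in electronic energy in the gas phase. Then we turn to the next name on the board, and from B3LYP-D3(BJ)/def2-SVP to PBE0-D3(BJ)/def2-TZVP//B3LYP-D3(BJ)/def2-SVP the barrier, counted from the reactant at its lowest located minimum, rises by 4.8 kcal/mol; both barriers are in electronic energy in the gas phase. For the last entry, from B3LYP-D3(BJ)/def2-SVP to ωB97M-V/def2-TZVP//B3LYP-D3(BJ)/def2-SVP the barrier, counted from the reactant at its lowest located minimum, rises by 3.7 kcal/mol; both barriers are in electronic energy in the gas phase.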